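`C[C:7](=O)[C@@:8]1(C)[CH:1]=[CH:4][C:9](Cl)=[CH:6]1`

The reactant holds a ring of five carbon atoms. In it C8 is the saturated atom, and it bears two groups: a methyl group and an acetyl group, whose carbonyl carbon is C7. C8 has two ring neighbours, C1 and C6, and each of them carries one hydrogen. C1 is joined to C4 by a double bond, C6 to C9 by another, and C9, which lies between C4 and C6, bears the chlorine. C4 carries one hydrogen as well. C8 is a stereocentre, with four different partners.

The step as drawn is `C[C:7](=O)[C@@:8]1(C)[CH:1]=[CH:4][C:9](Cl)=[CH:6]1>>C[C:7](=O)[C@@H:1]1[C:8](C)=[CH:6][C:9](Cl)=[CH:4]1`. As drawn, from left to right, this step is a [1,5]-sigmatropic shift of an acyl group around a cyclopentadiene ring.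

Read from the two sides, one bond forms and one breaks: C7-C1 forms, and C7-C8 breaks. The acetyl group stands on C1 in the product, next to the hydrogen that C1 keeps, and C1 is the new stereocentre. The methyl group of the acetyl group stays on C7 on both sides, and so does the carbonyl oxygen. C8 keeps its methyl group, and C9 keeps the chlorine. Around the ring, C8-C6 and C4-C9 each rises to a double bond, and C1-C4 and C9-C6 each drops to a single bond.

Two conventions go with everything that comes now. The level is B3LYP-D3(BJ)/def2-SVP in the gas phase and the energies are given in electronic energy, unless something else is named; a barrier is counted from the minimum at the reactant end of the path. By bond order is meant the Wiberg bond order in the IAO basis, by charge the IAO charge.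

The atoms to watch are C7 and its two partners, C8 and C1. 2% into the stretch of the path in which the bonds change, the electronic energy at B3LYP-D3(BJ)/def2-SVP in the gas phase stands at 4.9 kcal/mol above the minimum at the reactant end of the path; C7-C1 is 2.31 Å long (bond order 0.05), C7-C8 is 1.59 Å long (0.85).

Where does the transition state lie? The transition state comes at 47% of the stretch of the path in which the bonds change.

How far have the bond changes come at that point? Judged by how far the bond changes have come at the transition state, 49% on average (under 40% early, over 60% late), the transition state is central; the per cent of the stretch says where it lies on the way, which is another measure.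

How high does the transition state stand? The climb to it comes out as a barrier in electronic energy above the minimum at the reactant end of the path at B3LYP-D3(BJ)/def2-SVP in the gas phase that comes to 22.4 kcal/mol. Beside it stands a barrier in electronic energy above the minimum at the reactant end of the path at ωB97M-V/def2-TZVP//B3LYP-D3(BJ)/def2-SVP in the gas phase that comes to 26.0 kcal/mol. Along the path the bonds change in one stage.

The stretch has a closing point as well. There the atoms to read are again C7, C1 and C8. 100% into the stretch of the path in which the bonds change, the electronic energy at B3LYP-D3(BJ)/def2-SVP in the gas phase stands at 2.6 kcal/mol above the minimum at the reactant end of the path; C7-C1 is 1.57 Å long (bond order 0.88), C7-C8 is 2.36 Å long (0.04).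

The point at 100% of that stretch is not the path's end: its energy stands 5.7 kcal/mol above the minimum at the product end of the path. The step has a -3.1 kcal/mol reaction energy in electronic energy between the minima at the two ends of the path at B3LYP-D3(BJ)/def2-SVP in the gas phase.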